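The bonds that have to be made and broken are named by the atom labels of the reaction `O=c1o[cH:6][cH:9][cH:4][cH:3]1.COB(OC)/[CH:8]=[CH:5]/C>>COB(OC)[C@@H:8]1[C@H:3]2C(=O)O[C@H:6]([CH:9]=[CH:4]2)[C@H:5]1C`. The step drawn here, read from left to right, is a Diels-Alder reaction of a 2-pyrone with an alkene. Two bonds form, C3-C8 and C6-C5, and no bond is drawn as breaking outright. The pyrone is a six-membered lactone: from the carbonyl carbon its ring runs through the ring oxygen to C6, then on through C9 and C4 to C3, which closes back onto the carbonyl carbon. Each of these four ring carbons carries one hydrogen. Of the two reacting ring carbons, C3 stands next to the carbonyl carbon, C6 next to the ring oxygen. In the alkene, C8 bears a hydrogen and a boron atom with two methoxy groups, and C5 bears a hydrogen and a methyl group; boron and methyl stand trans across the double bond. C8-C5 drops to a single bond. C3-C4 and C9-C6 drop to single bonds, and C4-C9 rises to a double bond. New in the product is a six-membered carbocycle of C3, C4, C9, C6, C5 and C8, bridged between C3 and C6 by the carbonyl carbon and the ring oxygen. C3 now bears C8, and C6 now bears C5, so the boron-bearing carbon is bonded to the carbon beside the carbonyl group and the methyl-bearing carbon to the carbon beside the ring oxygen. Electronic energies in the gas phase, barriers from the separated molecules; both levels on geometries from B3LYP-D3(BJ)/def2-SVP. At B3LYP/def2-SVP this step's barrier is 25.6 kcal/mol, at B3LYP-D3(BJ)/def2-SVP 12.7 kcal/mol: a move by -12.9 kcal/mol. Among the 180 steps of its class computed alike the median move is -12.4 kcal/mol; between -13.5 kcal/mol and -11.0 kcal/mol lie eight of ten: this step lies inside that span. The barrier at B3LYP-D3(BJ)/def2-SVP of a next step computed alike is estimated by its barrier at B3LYP/def2-SVP with the class's median added, give or take 1.4 kcal/mol: of the steps counted, eight of ten or more bear that out. Two distances for this step: 12.9 kcal/mol between its barriers at B3LYP/def2-SVP and at B3LYP-D3(BJ)/def2-SVP as they stand, 0.5 kcal/mol once the median is added (13.2 kcal/mol): the latter is within the allowance. This step belongs to the 180 steps counted.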